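A ketene carbon and a vinyl group sit at the two ends of one open chain in the drawing: `C[C:3](/[CH:6]=[C:2](/C1OCCO1)[CH:7]=[CH2:8])=[C:1]=O>>C[C:3]1=[CH:6][C:2](C2OCCO2)=[CH:7][CH2:8][C:1]1=O`. The step drawn here, read from left to right, is a six-electron ring closure of a dienylketene to a cyclohexa-2,4-dienone. C1 is the ketene carbon: it bears the oxygen and is double-bonded to C3, and C3 carries a methyl group. C3 is singly bonded to C6, which bears one hydrogen and is double-bonded to C2. C2 is the branch point of the chain. It holds a dioxolane ring, a five-membered ring with two oxygens, joined through the carbon between those oxygens, and it also holds C7, the inner carbon of the vinyl group. C8 is the methylene end of that vinyl group. One bond is new: C1-C8 forms and closes a six-membered carbon ring of C1, C3, C6, C2, C7 and C8. C1-C3 drops to a single bond, C3-C6 rises to a double bond, C6-C2 drops to a single bond, C2-C7 rises to a double bond and C7-C8 drops to a single bond. The product `C[C:3]1=[CH:6][C:2](C2OCCO2)=[CH:7][CH2:8][C:1]1=O` has C1 as a ring ketone carbon bonded to C3 and C8, and C8 as a ring methylene. Electronic energies in the gas phase, barriers from the reactant at its lowest located minimum; both levels on geometries from B3LYP-D3(BJ)/def2-SVP. -1.0 kcal/mol: by so much this step's barrier moves from M06-2X/def2-TZVP, 13.0 kcal/mol, to ωB97M-V/def2-TZVP, 12.0 kcal/mol. For that change the class's median is -0.7 kcal/mol over 115 steps computed alike; eight of ten lie between -1.1 kcal/mol and -0.4 kcal/mol; this step lies inside that span. For a next step of this class computed alike, add the class's median to its barrier at M06-2X/def2-TZVP and allow 0.4 kcal/mol either way for the barrier at ωB97M-V/def2-TZVP: in the class itself that held for eight of ten or more of the steps. Taken as it is, this step's barrier at M06-2X/def2-TZVP misses the one at ωB97M-V/def2-TZVP by 1.0 kcal/mol; the class's median added gives a sum of 12.3 kcal/mol, 0.3 kcal/mol away: within the allowance. This step does not belong to the 115 steps counted.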